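`CC(=O)O/[CH:3]=[CH:2]/[CH:9]=[CH:6]/C.FC[CH:1]=[O:7]>>CC(=O)O[C@@H:3]1[CH:2]=[CH:9][C@H:6](C)[O:7][C@H:1]1CF`

`CO/[CH:3]=[CH:2]/[CH:9]=[CH:6]/C.FC[CH:1]=[O:7]>>CO[C@@H:3]1[CH:2]=[CH:9][C@H:6](C)[O:7][C@H:1]1CF`

One class holds both reactions shown: taken from left to right as drawn, either one is a hetero-Diels-Alder reaction of a diene with a heterodienophile.

Both reactions share their aldehyde partner, in which the carbonyl carbon C1 carries a fluoromethyl group and is double-bonded to O7. Both also share a diene chain running C3, C2, C9, C6, with double bonds C3-C2 and C9-C6 and a methyl group on C6. The left-hand side of the acetoxy member and of the methoxy member holds two separate molecules, the diene and the aldehyde; the right-hand side of each holds one molecule. That molecule has two bonds that the left-hand side lacks, C3-C1 and C6-O7, and these close a six-membered ring of C3, C2, C9, C6, O7 and C1. C3-C2, C9-C6 and C1-O7 each drop to a single bond, and C2-C9 rises to a double bond. The one group that is changed stands on C3: the acetoxy member has an acetoxy group there, the methoxy member a methoxy group. On both sides this group is bound through its oxygen directly to C3, an atom whose bonds change. On the right-hand side, C3 is a ring carbon between C2 and C1.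

For both members the reaction energy is taken between the separate, relaxed molecules of the two sides, right-hand side less left-hand side; what is compared throughout is the electronic reaction energy in the gas phase; which member has the lower, that is the more negative, reaction energy is said only for differences above 1.0 kcal/mol; the same structures, those optimised at B3LYP-D3(BJ)/def2-SVP, are used at both levels. For the reaction energy at B3LYP-D3(BJ)/def2-SVP the calculation returns -28.4 kcal/mol for the acetoxy member and -23.7 kcal/mol for the methoxy member; the two differ by 4.7 kcal/mol, with the acetoxy member the lower. At ωB97M-V/def2-TZVP, -29.3 kcal/mol is computed as the reaction energy of the acetoxy member, -25.6 kcal/mol as that of the methoxy member; the two differ by 3.7 kcal/mol, with the acetoxy member the lower. Run the methoxy member's reaction forwards and the acetoxy member's backwards, on paper: the energy of that exchange is the methoxy member's reaction energy less the acetoxy member's. Putting ωB97M-V/def2-TZVP in place of B3LYP-D3(BJ)/def2-SVP shifts the acetoxy member's reaction energy by -0.9 kcal/mol and the methoxy member's by -1.9 kcal/mol; with its sign, the difference is +4.7 kcal/mol before and +3.7 kcal/mol after the change, 1.0 kcal/mol apart. For this class the count runs over 1,499 pairs, which draw on 1,358 reactions: signs aside, the median is 1.3 kcal/mol for a reaction energy's shift and 0.5 kcal/mol for a difference's change, and 1.3 kcal/mol bounds the change in eight pairs out of ten; for the 1,075 pairs that can be ranked at B3LYP-D3(BJ)/def2-SVP, the ranking at ωB97M-V/def2-TZVP is the same in 960, reversed in 2 and too close to call in 113; this pair is one of the pairs counted for the class. Looking ahead to the next pair of this class, estimate the difference at ωB97M-V/def2-TZVP by the one at B3LYP-D3(BJ)/def2-SVP; eight times out of ten the two lie within 1.3 kcal/mol; of the 1,075 ranked pairs the ranking survives in 960; single reaction energies are shifted at least twice as much, 1.3 kcal/mol against 0.5 kcal/mol in the median; the 1.3 kcal/mol reflects how the differences scatter, not how accurate either level is. This pair: a change of 1.0 kcal/mol in the difference, within the 1.3 kcal/mol that covers eight pairs in ten; the ranking is the same both times: the acetoxy member lies lower at B3LYP-D3(BJ)/def2-SVP and at ωB97M-V/def2-TZVP.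

How often such an estimate holds was counted on some computed cases of the class; for further cases it may hold less often.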